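How far along its path from the two reactants to the product does the saddle point of this step lie, and where does that place the step among the steps of its class?

The carbodiimide is `CN=[C:6]=[N:8]C`. Its central carbon C6 bears no substituent of its own: it is double-bonded to N8 on one side and to an unlabelled nitrogen on the other, and each of these two nitrogens carries one methyl group. A methyl group thus sits one atom away from C6 on either side. The acid is acetic acid, `C[C:7](=[O:5])[OH:4]`. Its carbon C7 carries a methyl group, the doubly bonded oxygen O5 and the hydroxyl oxygen O4, and O4 holds the hydrogen H4. The product is `C/N=[C:6](/[NH:8]C)[O:5][C:7](C)=[O:4]`. The whole reaction as drawn is `CN=[C:6]=[N:8]C.C[C:7](=[O:5])[OH:4]>>C/N=[C:6](/[NH:8]C)[O:5][C:7](C)=[O:4]`. As drawn, from left to right, this step is an addition of a carboxylic acid to a carbodiimide over a ring of six, giving the O-acylisourea.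

The hydrogen H4 passes from one molecule to the other: O4-H4 breaks and N8-H4 forms. The oxygen that binds to the central carbon of the carbodiimide is O5, the doubly bonded oxygen of the acid: C6-O5 forms. Two bonds therefore form, one to hydrogen and one between carbon and oxygen, and one bond breaks.

The drawing also shows three bonds that change in kind while staying in place. N8-C6 drops to a single bond, and the double bond from C6 to the unlabelled nitrogen stays as it was. O5-C7 drops to a single bond, and C7-O4 rises to a double bond. The two oxygens of the acid thus exchange roles: O4 ends as the doubly bonded oxygen, and O5 ends as the bridge between C7 and C6.

In the product, C6 has three neighbours: O5, N8 and the unlabelled nitrogen. N8 now carries its methyl group and the former H4, the unlabelled nitrogen keeps its methyl group and holds no hydrogen, and C7 keeps its methyl group. Nothing leaves: the product holds every atom of both reactants, and no species as drawn bears a formal charge.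

How far, then, have these bonds come at the saddle point?

Energies are electronic, at B3LYP-D3(BJ)/def2-SVP in the gas phase, counted from the complex of the two partners; how far a bond has come means the share made of its change in Wiberg bond order between the path's two ends. The step has a barrier of 15.2 kcal/mol and a reaction energy of -6.8 kcal/mol. At the saddle point N8-H4 measures 1.17 Å (bond order 0.54), C6-O5 measures 2.09 Å (bond order 0.23) and O4-H4 measures 1.33 Å (bond order 0.32). 47%: so far, on the mean, the three forming and breaking bonds have come at the saddle point; over 47 steps of the class, computed alike, the median is 48%, and the middle eight tenths run from 43% to 51%: this step lies inside that span. Halved at the median of their reaction energies, -5.9 kcal/mol, these steps show a median of 47% at the saddle points of the more downhill half and of 50% in the other half: in this class the bonds have come less far at the saddle points of the more downhill steps; this step is of the more downhill half. Three classes, computed alike and ordered by their median reaction energies, each with that median and, behind it, the median of how far the bonds have come at its saddle points: a [4+2] cycloaddition of an alpha-oxoketene with an alkyne to a 4H-pyran-4-one, 292 steps: -58.4 kcal/mol, 24%; a [3,3]-sigmatropic rearrangement of an allylic imidate to an amide (the Overman type), 221 steps: -20.4 kcal/mol, 44%; this step's class, 47 steps: -5.9 kcal/mol, 48%. A next step of this step's class has 5 points to allow for around the class's median: eight of ten or more of its steps keep within that; less far the more downhill that next step is.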